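Notes to self, starting with the groups at the reacting atoms as drawn: `O=[C:3]=[CH2:2].C[Si](C)(C)[C:6]#[CH:7]>>C[Si](C)(C)[C:6]1=[CH:7][CH2:2][C:3]1=O`. Left side, two molecules. The ketene `O=[C:3]=[CH2:2]` carries two hydrogens on its methylene end C2, and its central carbon C3 carries the oxygen. The alkyne `C[Si](C)(C)[C:6]#[CH:7]` is terminal: C7 carries one hydrogen and C6 carries the trimethylsilyl group. Right side, one molecule: the cyclobutenone `C[Si](C)(C)[C:6]1=[CH:7][CH2:2][C:3]1=O`, with a four-membered ring that contains a ketone. The step drawn here, read from left to right, is a [2+2] cycloaddition of a ketene with an alkyne to a cyclobutenone. Two bonds are new on the product side. C2-C7 forms between the methylene end of the ketene and the alkyne carbon with the hydrogen. C3-C6 forms between the central ketene carbon and the alkyne carbon with the trimethylsilyl group, and that group now stands on the ring carbon next to the ketone carbon. No bond is gone outright. C2-C3 drops to a single bond, and C6-C7, triple on the left, is the ring's double bond on the right. Each reaction energy is the difference between the separate, relaxed molecules of the two sides: what the product side has, less what the reactant side has; energies, geometries and harmonic frequencies alike come from B3LYP-D3(BJ)/def2-SVP, gas phase; in this class two molecules become one; each species counts as an ideal gas at 1 atm, 298.15 K. This step has an electronic reaction energy of -35.7 kcal/mol; in free energy it stands at -20.3 kcal/mol: a correction of +15.4 kcal/mol. The entropy term alone comes to +11.8 kcal/mol: the product is one molecule where two moved and turned freely, and that motion is now vibration; zero-point energy and thermal enthalpy make up the other +3.6 kcal/mol of the correction. Leaving the class aside and counting all 22,021 computed steps in which two molecules become one, none larger than 28 non-hydrogen atoms, the middle one of the corrections is +18.1 kcal/mol; four in five stay between +16.1 kcal/mol and +19.7 kcal/mol; a step of an unknown class can go by this: add 18.1 kcal/mol to its electronic reaction energy, give or take 2.0 kcal/mol. The margin is too narrow for some kinds of joining, though, whose correction is only about 15 kcal/mol. Among 76 counted steps of this class the median correction is +15.9 kcal/mol; +15.0 kcal/mol to +17.3 kcal/mol holds four in five; this step's own correction lies inside that range. For a further step of the class: add 15.9 kcal/mol to its electronic reaction energy to obtain the one in free energy; margin 1.4 kcal/mol, that range's farthest reach from its median; the two margins come from how far the corrections scatter; the error of the level itself is in neither. The coarser rule, worked on this step, gives -17.6 kcal/mol where the calculation has -20.3 kcal/mol: 2.7 kcal/mol apart, outside the coarser rule's margin of 2.0 kcal/mol. Worked with the class's median, -35.7 kcal/mol plus 15.9 kcal/mol comes to -19.8 kcal/mol, 0.5 kcal/mol from the computed -20.3 kcal/mol, inside the class's margin of 1.4 kcal/mol; on this step the class's rule is the closer of the two.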